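Notes to self on one pair of ring closures. Start from the drawings. The methyl member is `C[c:9]1[n:3][c:1](N)o[c:5]1C` and the hydrogen member is `C[c:5]1o[c:1](N)[n:3][cH:9]1`. Both are five-membered rings holding one oxygen and N3. C1 carries the amino group and lies between the oxygen and N3. C5 carries a methyl group and is bonded to the oxygen and to C9. The whole step for the methyl member is `C[c:9]1[n:3][c:1](N)o[c:5]1C>>C[C:9]1=[N:3][C:1]2(N)O[C:5]21C`. C1-C5 forms across the ring oxygen, giving a three-membered ring of C1, C5 and the oxygen, joined to a four-membered ring of C1, N3, C9 and C5.

The one change is the group on C9, methyl or hydrogen. C9 takes part in no new bond. It is bonded directly to C5, one end of C1-C5.

What would one expect from the structures alone? The forecaster reasoned that the group on C9 could act only indirectly. It reasoned that the methyl groups on C9 and C5 press on each other in the reactant, and that this should ease as C5 turns tetrahedral on the way up. The forecaster thought that a methyl group on C9 would also support the double bond developing at C9-N3. It expected an opposing effect from extra stabilisation of the starting ring, but it judged that one the weaker. The methyl member should then cross with the smaller climb, and the gap was expected to be small.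

Convention for what comes next: energies are given in electronic energy at ωB97M-V/def2-TZVP//B3LYP-D3(BJ)/def2-SVP in the gas phase, unless something else is named, and a barrier is counted from the minimum at the reactant end of the path. On the two barriers, the blind forecast that the methyl member would have the lower barrier holds: the barrier in electronic energy above the minimum at the reactant end of the path at ωB97M-V/def2-TZVP//B3LYP-D3(BJ)/def2-SVP in the gas phase for the methyl member, 82.9 kcal/mol, is lower than that for the hydrogen member, 86.6 kcal/mol. For the difference itself the calculation gives that the barrier in electronic energy above the minimum at the reactant end of the path at ωB97M-V/def2-TZVP//B3LYP-D3(BJ)/def2-SVP in the gas phase of the methyl member lies 3.7 kcal/mol below that of the hydrogen member. On the size of that difference, the blind forecast of 1.5 kcal/mol for the gap by which the methyl member would lie below the other, both barriers taken in electronic energy above the minimum at the reactant end of the path at ωB97M-V/def2-TZVP//B3LYP-D3(BJ)/def2-SVP in the gas phase, came out 2.2 kcal/mol too small.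

Now the two saddle points side by side. By the calculation, the transition state is central in both members. A word on definitions: the bond orders are of Wiberg's kind, in the IAO basis and the charges are IAO charges, at B3LYP-D3(BJ)/def2-SVP. For the two ends of the new bond the calculation finds that the two members are about the same in the charge on C5 and the charge on C1, all at the transition state. Where does the step end? According to the calculation, the reaction energy in electronic energy between the minima at the two ends of the path at ωB97M-V/def2-TZVP//B3LYP-D3(BJ)/def2-SVP in the gas phase for the hydrogen member, 72.3 kcal/mol, is higher than that for the methyl member, 68.4 kcal/mol.

Finally the geometry's own level. There the calculation gives an 86.7 kcal/mol barrier in electronic energy above the minimum at the reactant end of the path at B3LYP-D3(BJ)/def2-SVP in the gas phase for the methyl member. Beside it stands an 89.9 kcal/mol barrier in electronic energy above the minimum at the reactant end of the path at B3LYP-D3(BJ)/def2-SVP in the gas phase for the hydrogen member.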